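In `C/[C:8](=[N:7]\c1ccccc1)[N-:2][N+:9]#[C:4]C(F)F>>C[c:8]1[n:7](-c2ccccc2)[c:4](C(F)F)[n:9][n:2]1` a methyl group sits on C8 and a phenyl ring on N7, and these two atoms are drawn with a double bond between them. A difluoromethyl group sits on C4, which is drawn with a triple bond to N9. N9 carries the formal positive charge. Its neighbour N2 carries the formal negative charge and links N9 to C8. Read along the chain, the atoms run C4, N9, N2, C8, N7, so C4 and N7 are its two ends. As drawn, from left to right, this step is a ring closure of an N-imidoyl nitrile imine to a 4H-1,2,4-triazole.

The right side carries no formal charge, and its ring has five members: three nitrogen atoms and two carbon atoms. The one bond drawn as new is C4-N7, and it closes that ring. No bond is drawn as breaking. N2-C8, C4-N9 and C8-N7 lie in the ring too, each already present on the left. The substituents stay on the atoms that held them: the methyl group on C8, the phenyl ring on N7, the difluoromethyl group on C4.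

Numbers enter from here on, and two conventions go with them. Unless something else is named, barriers are counted from the minimum at the reactant end of the path and given in electronic energy, in the gas phase, at B3LYP-D3(BJ)/def2-SVP. Here by bond order is meant the Wiberg bond order in the IAO basis, by charge the IAO charge.

The path can now be followed along the stretch in which C4 and N7 become bonded. Where on that stretch does the transition state lie? The transition state comes at 13% of the stretch of the path in which the bonds change. Judged by how far the bond change has come at the transition state, 11% (under 40% early, over 60% late), the transition state is early; the per cent of the stretch says where it lies on the way, which is another measure. The path has a single stage.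

How high does that saddle point stand? Its height is a barrier of 5.4 kcal/mol in electronic energy above the minimum at the reactant end of the path at B3LYP-D3(BJ)/def2-SVP in the gas phase. Beside it stands a barrier of 4.0 kcal/mol in electronic energy above the minimum at the reactant end of the path at ωB97M-V/def2-TZVP//B3LYP-D3(BJ)/def2-SVP in the gas phase.

The bond to look at from here on is C4-N7, between the carbon that carries the difluoromethyl group and the nitrogen that carries the phenyl ring. 24% into the stretch of the path in which the bonds change, the electronic energy at B3LYP-D3(BJ)/def2-SVP in the gas phase stands at 4.8 kcal/mol above the minimum at the reactant end of the path; C4-N7 is 2.32 Å long (bond order 0.28).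

At what point of the stretch has C4-N7 come midway through its change? C4-N7 reaches half of its change at 51% of the stretch of the path in which the bonds change.

The atoms to look at next are again C4 and N7. 98% into the stretch of the path in which the bonds change, the electronic energy at B3LYP-D3(BJ)/def2-SVP in the gas phase stands at 34.9 kcal/mol below the minimum at the reactant end of the path; C4-N7 is 1.48 Å long (bond order 1.10). The path goes on beyond the point at 98% of that stretch: the energy there is still 21.2 kcal/mol above the minimum at the product end of the path. The calculation gives a reaction energy that comes to -56.1 kcal/mol in electronic energy between the minima at the two ends of the path at B3LYP-D3(BJ)/def2-SVP in the gas phase. With the geometries unchanged, a better level, ωB97M-V/def2-TZVP, gives this step a reaction energy of -64.2 kcal/mol.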